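`C[n:3]1[n:9][c:2](-c2ccc(Cl)cc2)[o:7][c:8]1=O`

The question is which bonds change in the step below and how high its barrier stands. As drawn, a methyl group sits on N3, a para-chlorophenyl group sits on C2 and an exocyclic carbonyl oxygen sits on C8, in `C[n:3]1[n:9][c:2](-c2ccc(Cl)cc2)[o:7][c:8]1=O>>C[N-:3][N+:9]#[C:2]c1ccc(Cl)cc1.O=[C:8]=[O:7]`. As drawn, from left to right, this step is a loss of carbon dioxide from a 1,3,4-oxadiazol-2(3H)-one to a nitrile imine.

The reactant holds one five-membered heterocycle, read around as N3, N9, C2, O7 and C8. N3 carries the methyl group and is bonded to N9 and C8. N9 bears no substituent; it is bonded to N3 and, by a double bond, to C2. C2 carries the aryl group and links N9 to O7. O7 is the ring oxygen, bonded to C2 and C8. C8 is the carbonyl carbon, bonded to N3, O7 and its exocyclic oxygen. The chlorine stands para on the aryl ring, and the reactant is drawn with no formal charges.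

Two bonds break: C2-O7 and N3-C8. These two breaks divide the five-membered ring into two fragments, so the step gives two molecules. One fragment holds C8 and O7. C8-O7 rises to a double bond, and C8 now bears two double bonds, one to O7 and one to its other oxygen. The other fragment holds N3, N9 and C2. C2-N9 rises to a triple bond, and C2 now bears that triple bond and the aryl group. N9 now bears a formal positive charge, and N3 bears a formal negative charge beside its methyl group. N9-N3 is drawn as a single bond on both sides of the arrow.

Counted from the reactant at its lowest located minimum; in this class one molecule passes through the saddle point; all at B3LYP-D3(BJ)/def2-SVP in the gas phase, the geometries and harmonic frequencies too. Vibrations keep half a quantum each even at absolute zero: the zero-point energy; its change on the way to the saddle point goes into the barrier. In electronic energy 55.0 kcal/mol, with zero-point energy 51.9 kcal/mol: this reaction's correction comes to -3.1 kcal/mol. Over 83 counted reactions of the class: a median of -3.3 kcal/mol, -3.6 kcal/mol to -3.0 kcal/mol for four in five. For a further reaction of the class: its electronic barrier less 3.3 kcal/mol, margin 0.3 kcal/mol: enough in at least four of five counted reactions. For this reaction the median correction gives 51.7 kcal/mol, the computed barrier 51.9 kcal/mol: a gap of 0.2 kcal/mol, inside the margin.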